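`CO[C:2]1=[N:4][C@@H:7](c2ccncc2)[CH2:3]1`

Both reactants are four-membered rings with one nitrogen atom. A methoxy group sits on C2, which is double-bonded to N4; C3 is a methylene group, and C7 carries a hydrogen and the one group that varies, 4-pyridyl in `CO[C:2]1=[N:4][C@@H:7](c2ccncc2)[CH2:3]1` and trimethylsilyl in `CO[C:2]1=[N:4][C@@H:7]([Si](C)(C)C)[CH2:3]1`. The varied group therefore stands directly on a reacting atom, at one end of the bond that breaks. In the opening, C3-C7 breaks, C3-C2 rises to a double bond, N4-C7 rises to a double bond and C2-N4 drops to a single bond. The products are the open chains `[CH2:3]=[C:2](/[N:4]=[CH:7]\c1ccncc1)OC` and `[CH2:3]=[C:2](/[N:4]=[CH:7]\[Si](C)(C)C)OC`, each with a methylene end at C3 and a carbon-nitrogen double bond at C7 that still bears the varied group.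

The forecaster pictured C7 at the transition state with a developing pi bond to nitrogen and a stretched bond to C3. The forecaster reasoned that a group able to delocalize density from that emerging p orbital should lower the barrier. The forecaster expected the 4-pyridyl ring to conjugate with the developing N4-C7 double bond throughout the opening. It reasoned that the trimethylsilyl group would lower the barrier a little, and it thought that silicon could offer no extended delocalization into the forming double bond. The forecaster concluded that the 4-pyridyl member would have the lower barrier, and it guessed a size for the gap.

What follows is electronic energy at ωB97M-V/def2-TZVP on geometries from B3LYP-D3(BJ)/def2-SVP in the gas phase wherever nothing else is named, with each barrier counted from the reactant at its lowest located minimum. On the order of the two members, the blind forecast that the 4-pyridyl member would have the lower barrier does not hold: the barrier in electronic energy above the reactant at its lowest located minimum at ωB97M-V/def2-TZVP//B3LYP-D3(BJ)/def2-SVP in the gas phase for the trimethylsilyl member, 37.2 kcal/mol, is lower than that for the 4-pyridyl member, 42.3 kcal/mol. The blind forecast of 2.0 kcal/mol for the gap by which the 4-pyridyl member would lie below the other, both barriers taken in electronic energy above the reactant at its lowest located minimum at ωB97M-V/def2-TZVP//B3LYP-D3(BJ)/def2-SVP in the gas phase, came out 7.1 kcal/mol too large. Going from one group on C7 to the other, the barrier in electronic energy above the reactant at its lowest located minimum at ωB97M-V/def2-TZVP//B3LYP-D3(BJ)/def2-SVP in the gas phase of the trimethylsilyl member lies 5.1 kcal/mol below that of the 4-pyridyl member.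

For the saddle points, the bond orders are of Wiberg's kind, in the IAO basis, at B3LYP-D3(BJ)/def2-SVP. The bond to ask about is C3-C7, with the varied group at its C7 end. In the calculation, the two members are about the same in the C3-C7 distance and the share of its change in bond order that C3-C7 has made, all at the transition state. As for the position along the path, the transition state is central in both members. At the end of the step, the reaction energy in electronic energy between the separate, relaxed molecules of the two sides at ωB97M-V/def2-TZVP//B3LYP-D3(BJ)/def2-SVP in the gas phase for the trimethylsilyl member, 8.0 kcal/mol, is lower than that for the 4-pyridyl member, 9.7 kcal/mol. For comparison, the barrier in electronic energy above the reactant at its lowest located minimum at B3LYP-D3(BJ)/def2-SVP in the gas phase for the 4-pyridyl member, 36.6 kcal/mol, is higher than that for the trimethylsilyl member, 33.4 kcal/mol.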